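`[H]/N=[C:3](/C)[NH2:7].N/[CH:8]=[CH:4]/N`

Question: what does replacing the amino group on C8 by a hydroxy group do to the barrier and to the transition state of this four-centre addition?

The two reactions are `[H]/N=[C:3](/C)[NH2:7].N/[CH:8]=[CH:4]/N>>[H]/N=[C:3](/C)[C@@H:8](N)[CH:4](N)[NH2:7]` and `[H]/N=[C:3](/C)[NH2:7].N/[CH:4]=[CH:8]/O>>[H]/N=[C:3](/C)[C@@H:8](O)[CH:4](N)[NH2:7]`. In both, the first reactant carries a methyl group, an imine nitrogen and the amino nitrogen N7 on C3. The second reactant has a double bond between C4 and C8, with an amino group on C4 in both members. The group that varies sits directly on C8, an atom that receives a new bond. Between reactants and product, C3-C8 forms, N7-C4 forms and C3-N7 breaks, and the four reacting atoms make a ring of four at the saddle point.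

From the structures, the forecaster reasoned that the amino group on C4 would push electron density onto C8 and make C8 the carbon that attacks C3. It reasoned that an amino group on C8 would push density the opposite direction and blunt that polarisation. A hydroxy group was expected to oppose it more weakly, and its hydrogen was expected to give some added stabilisation through contact with the imine nitrogen. The forecaster thought the inductive pull of oxygen would be outweighed.

For the energies, energies are given in electronic energy at B3LYP-D3/TZVP in the gas phase, unless something else is named, and a barrier is counted from the separate reactants, each as the data set optimised it on its own. The energies are the RGD1 data set's own, at B3LYP-D3/TZVP; the set assigned each saddle point to its reaction with a trained classifier and reports no path followed from any of them at a DFT level; bond orders and charges are ours, at B3LYP-D3(BJ)/def2-SVP on the data set's geometries. For the barriers the calculation gives this result: the barrier in electronic energy at B3LYP-D3/TZVP in the gas phase (above the separate reactants, each as the data set optimised it on its own) of the hydroxy member and that of the amino member lie 0.1 kcal/mol apart, which counts as about the same. On the two barriers: the blind forecast that the hydroxy member would have the lower barrier does not hold: the barrier in electronic energy at B3LYP-D3/TZVP in the gas phase (above the separate reactants, each as the data set optimised it on its own) for the amino member, 44.6 kcal/mol, and that for the hydroxy member, 44.5 kcal/mol, are about the same.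

Now the two saddle points, where by bond order is meant the Wiberg bond order in the IAO basis, by charge the IAO charge, at B3LYP-D3(BJ)/def2-SVP on the data set's geometries. The varied group stands on C8, and the bond to ask about is C3-C8. In the amino member, C3-C8 is further along than N7-C4 at the transition state of the amino member, and at the transition state of the amino member, C3-N7 is less advanced than C3-C8. In the hydroxy member, at the transition state of the hydroxy member, C3-C8 is further along than N7-C4, and C3-C8 is further along than C3-N7 at the transition state of the hydroxy member. On the position of the saddle point between the two sides, the transition state is central in both members. The charge on the substituted carbon comes next: the charge on C8 at the transition state of the amino member, -0.08 e, is more negative than that at the transition state of the hydroxy member, 0.03 e. For the remaining quantities the calculation finds that the two members are about the same in the mean share of their change in bond order that the three forming and breaking bonds have made, the charge on C3, the charge on N7, the charge on C4 and the synchronicity, all at the transition state. Finally, for the product side, the reaction energy in electronic energy at B3LYP-D3/TZVP in the gas phase (between the molecules of the two sides, each as the data set optimised it on its own) for the amino member, -15.6 kcal/mol, and that for the hydroxy member, -16.3 kcal/mol, are about the same.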